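`C[C:6](C)=[N:9]O[C:5](=O)[NH2:7]>>C[C:6](C)([N:9]1O[C:5]1=O)[NH2:7]`

Which nitrogen, the one of the oxime double bond or the one of the amino group on the carbonyl carbon, is most negative at the transition state of the three places on the path, and which is most positive there?

The starting material `C[C:6](C)=[N:9]O[C:5](=O)[NH2:7]` is an acetone oxime whose oxygen bears a carbamoyl group. The product `C[C:6](C)([N:9]1O[C:5]1=O)[NH2:7]` has a three-membered ring of nitrogen, oxygen and carbonyl carbon, with the amino group on the carbon that holds both methyl groups. C6-N7 forms, C5-N9 forms and C5-N7 breaks.

The IAO charges on the labelled atoms, at B3LYP-D3(BJ)/def2-SVP, in e, each at the reactant end of the path, at the transition state and at the product end: C6 0.18, 0.25, 0.25; N9 -0.16, -0.39, -0.16; C5 0.59, 0.60, 0.63; N7 -0.51, -0.31, -0.55.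

N9 is the oxime nitrogen, bonded to the oxygen and to the dimethyl carbon, and N7 is the nitrogen of the amino group on the carbonyl carbon. In the calculation, at the transition state N9 is more negative than at the reactant end of the path, by 0.23 e, and than at the product end, by 0.23 e; at the transition state N7 is more positive than at the reactant end of the path, by 0.20 e, and than at the product end, by 0.24 e.

Bond by bond, the Wiberg order (IAO basis, at B3LYP-D3(BJ)/def2-SVP) at the reactant end of the path, the transition state, the product end: C6-N7 0.00, 0.84, 1.04; C5-N9 0.00, 0.26, 0.96; C5-N7 1.21, 0.67, 0.01; C6-N9 1.81, 1.08, 0.91.

C6-N7 ties the amino nitrogen to the carbon bearing the methyl groups, and C5-N9 closes the small ring at the carbonyl carbon. By the computed bond orders, among the bonds that form or break the one furthest along at the transition state is C6-N7, which forms, at 80% of its change in bond order; the one least far along is C5-N9, which forms, at 27%.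

A synchronicity of 1 would mean that the bonds that form or break (C6-N7, C5-N9 and C5-N7) have all gone through the same share of their change in bond order at the transition state; it is 0.71, and the bonds that only change their order are not counted in it.

Reactant end of the path, transition state, product end: in that order, the sum of the Wiberg orders of the changing bonds that end at one atom: N9 (C5-N9 and C6-N9): 1.81, 1.34, 1.87, the transition state's the lowest of the three; N7 (C6-N7 and C5-N7): 1.21, 1.51, 1.05, the transition state's the highest of the three.

Where a labelled atom with two or more changing bonds is more negative at the transition state than at either end of the path, the sum of these bonds' orders is lowest at the transition state, by 0.10 or more against both ends, in 95 of every 100 such atoms in the steps computed for this set as this one was, neither lowest nor highest by that much in 5, and highest in 0; N9 belongs to the 95 with the lowest sum at the transition state.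

The reacting atoms C6, N9, C5 and N7 form a ring of four atoms at the transition state. For the passage of the amino group from the carbonyl carbon to the dimethyl carbon the calculation gives a 63.9 kcal/mol barrier in electronic energy above the minimum at the reactant end of the path at ωB97M-V/def2-TZVP//B3LYP-D3(BJ)/def2-SVP in the gas phase.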